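The bonds to be made and broken are read from the drawing `COC(=O)c1ccc([CH2:3][CH2:1][O:9][CH:8]=[O:7])cc1>>COC(=O)c1ccc([CH:3]=[CH2:1])cc1.[O:9]=[CH:8][OH:7]`: H3-O7 forms, while H3-C3 and C1-O9 break. As drawn, from left to right, this step is an ester pyrolysis (syn elimination of an acid from a carboxylic or carbonic ester). The reactant, `COC(=O)c1ccc([CH2:3][CH2:1][O:9][CH:8]=[O:7])cc1`, is a benzene ring with two groups para to one another. One is a methyl ester group, its carbonyl carbon bonded directly to the ring. The other is a two-carbon chain that ends in a formate ester. C3 is the methylene carbon on the ring, and it bears H3 and one further hydrogen. C1 is the neighbouring methylene carbon, and it carries O9. O9 links C1 to the formyl carbon C8, which holds one hydrogen and a double bond to O7. The product side has two neutral molecules, as the reactant side has one. The first is `[CH2:1]=[CH:3]c1ccc(C(=O)OC)cc1`, methyl para-vinylbenzoate, in which C3-C1 rises to a double bond. C3 now has one hydrogen and C1 has two, and together they make the vinyl group on the ring. The second is `[O:9]=[CH:8][OH:7]`, formic acid. Within it, O9-C8 rises to a double bond and C8-O7 drops to a single bond. H3 passes from C3 to O7, which becomes the hydroxyl oxygen of the acid. O9 leaves C1 and becomes the carbonyl oxygen of the acid. At the transition state the reacting atoms H3, C3, C1, O9, C8 and O7 form a ring of six atoms. A reaction energy is the difference between the separate, relaxed molecules of the two sides; all energies are electronic energies in the gas phase; both levels are run on one set of geometries, from B3LYP-D3(BJ)/def2-SVP. From B3LYP-D3(BJ)/def2-SVP to ωB97M-V/def2-TZVP this step's reaction energy goes from 17.5 kcal/mol to 16.2 kcal/mol: the reaction energy shifts by -1.3 kcal/mol. Over 220 counted steps of this class, the median shift is -2.0 kcal/mol, with eight of ten between -3.3 kcal/mol and -0.9 kcal/mol; this step is among those counted and lies inside that span. For a further step in this class, take 2.0 kcal/mol off its reaction energy at B3LYP-D3(BJ)/def2-SVP to estimate the one at ωB97M-V/def2-TZVP, allowing 1.3 kcal/mol, that span's farthest reach from its median; that margin is on the change of level alone. For this step the rule yields 17.5 kcal/mol less 2.0 kcal/mol, that is 15.5 kcal/mol, where ωB97M-V/def2-TZVP gives 16.2 kcal/mol, a gap of 0.7 kcal/mol, inside the margin.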